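Which bonds change in `CCOC(=O)[C:9]#[N+:4][O-:7].CS[CH:2]=[CH2:3]>>CCOC(=O)[C:9]1=[N:4][O:7][CH2:3][C@H:2]1SC`, and how high is the barrier of that step?

Start with the bonds to be made. C9-C2 forms, joining the carbon that carries the ester group to the carbon that carries the sulfur. O7-C3 forms as well, joining the oxygen to the methylene end of the other reactant. Those are the two new bonds, and no bond breaks as drawn. The bonds that give way are multiple ones: C9-N4 is drawn triple on the left and double on the right, and C2-C3 drops to a single bond.

Now read each structure. In `CCOC(=O)[C:9]#[N+:4][O-:7]` there is a chain of three atoms, C9, N4 and O7, with a formal positive charge on N4 and a formal negative charge on O7. The two ends of that chain, C9 and O7, are the atoms that take up new bonds. In `[CH2:3]=[CH:2]SC` the double bond offers two carbons: C2 bears the sulfur with its methyl group, and C3 is the bare methylene end. The drawn reaction pairs the ends in one particular way, C9 with C2 and O7 with C3.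

Walk around the product `CCOC(=O)[C:9]1=[N:4][O:7][CH2:3][C@H:2]1SC`: C9, N4, O7, C3, C2 and back to C9, a ring of five atoms. The formal charges are gone, N4 is a neutral ring nitrogen, and O7 is a ring oxygen bonded to N4 and C3. C2 is a stereocentre as drawn. The ethyl ester and the methyl group on sulfur come through unchanged.

At the saddle point the reacting atoms form a ring of five atoms. How high is the pass to it?

Energies are electronic, at B3LYP-D3(BJ)/def2-SVP; the barrier is counted from the complex of the two partners; each number in a solvent rests on single points at the gas-phase geometries and is set against the gas phase; 0.5 kcal/mol or less counts as about the same. The calculation gives a barrier of 16.5 kcal/mol in the gas phase. With the conductor-like model, acetonitrile lowers the barrier by 0.1 kcal/mol; toluene leaves it unchanged to the tenth of a kcal/mol: both count as about the same as in the gas phase. With SMD, acetonitrile raises the barrier by 0.1 kcal/mol; toluene raises it by 0.4 kcal/mol: both count as about the same as in the gas phase. In the product the ester group stands on C9 and the sulfur on C2, on neighbouring ring atoms. For each solvent the two continuum models, the conductor-like one and SMD, give barriers within 0.5 kcal/mol of each other. The charges are IAO charges. The labelled atoms are C9, N4 and O7 of the nitrile oxide unit and C2 and C3 of the vinyl unit; at them C9-C2 and O7-C3 form, C9-N4 goes from triple to double as drawn, and C2-C3 drops to a single bond. Signs aside, the labelled atoms bear 0.23 e less charge at the transition state than at the reactant end of the path. In every 100 steps computed alike whose labelled atoms bear over 0.10 e less charge, signs aside, at the transition state, acetonitrile in the conductor-like model lowers the barrier in 31, raises it in 31 and leaves it about the same in 38: this step belongs to the 38 with about the same barrier; in SMD acetonitrile leaves this step's barrier about the same.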